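`[F:6][C:8][F:4].CC[C:2]#[C:3]c1ccccc1Cl`

The carbon C2 of the alkyne `CC[C:2]#[C:3]c1ccccc1Cl` bears an ethyl group, so a methylene carbon stands right next to it. The carbon C3 at the other end of the triple bond bears a phenyl ring, and that ring carries a chlorine on the ring carbon adjacent to the one joined to C3. Neither alkyne carbon carries a hydrogen. The other molecule, `[F:6][C:8][F:4]`, is a carbene: its carbon C8 bears the two fluorines F6 and F4 and nothing else, so both fluorines sit directly on a reacting atom.

What is drawn to happen between these two molecules? With the reacting atoms labelled, the step reads `[F:6][C:8][F:4].CC[C:2]#[C:3]c1ccccc1Cl>>CC[C:2]1=[C:3](c2ccccc2Cl)[C@@:8]1([F:6])[F:4]`.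

The step drawn here, read from left to right, is an addition of a singlet carbene to an alkyne (a cyclopropene forms).

Which bonds are new? Two bonds form, C8-C2 and C8-C3, and both start from the carbene carbon C8. Nothing drawn breaks. The bond C2-C3 is drawn triple in the alkyne and double in the product, and the two carbons stay joined to each other throughout.

What does the product look like? The molecule `CC[C:2]1=[C:3](c2ccccc2Cl)[C:8]1([F:6])[F:4]` holds a three-membered ring. The atoms of that ring are C2, C3 and C8, linked by C2-C3, C8-C2 and C8-C3.

What becomes of the groups? Each stays on its own atom. C2 keeps the ethyl group, C3 keeps the chlorine-bearing phenyl ring, and C8 keeps F6 and F4. In the product C8 has four bonds, to F6, F4, C2 and C3, while the ring double bond carries the ethyl group at one end and the phenyl ring at the other. The chlorine stays on its ring carbon, and the ethyl group and the chlorine take part in neither new bond.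

Are the two new bonds alike? The two ends of the triple bond bear different groups, so C8-C2 and C8-C3 are different bonds in this step.

A bond's progress is the share made of its change in Wiberg bond order from end to end of the path; the energies, electronic, in the gas phase, at B3LYP-D3(BJ)/def2-SVP, count from the complex of the two partners. The step has a barrier of 4.4 kcal/mol and a reaction energy of -53.0 kcal/mol. The saddle point has C8-C2 at 2.04 Å (bond order 0.35) and C8-C3 at 2.51 Å (bond order 0.24). 27%: so far, on the mean, the two forming bonds have come at the saddle point; over 207 steps of the class, computed alike, the median is 27%, and the middle eight tenths run from 20% to 36%: this step lies inside that span. These steps split at their median reaction energy, -55.8 kcal/mol: the more downhill half has its saddle points at a median of 25%, the other half at 32%: in this class the bonds have come less far at the saddle points of the more downhill steps; this step is of the less downhill half. Three classes, computed alike and ordered by their median reaction energies, each with that median and, behind it, the median of how far the bonds have come at its saddle points: this step's class, 207 steps: -55.8 kcal/mol, 27%; a haloboration of an alkyne, boron and the halogen adding to one side over four centres, 35 steps: -12.2 kcal/mol, 41%; a loss of carbon dioxide from a 1,3,4-oxathiazol-2-one to a nitrile sulfide, 237 steps: +8.3 kcal/mol, 62%. In this step's class the bonds have come within 9 points of the class's median in eight of ten or more of the steps: so much to allow for on a next step of the class; less far the more downhill that next step is.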